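`CC(C)C[C:9]1=[CH:7][CH2:5]O[CH2:3]1`

Both carbons beside the ring oxygen are methylene groups, C3 and C5, and each carries one of the two hydrogens that leave, H3 on C3 and H5 on C5, in the step `CC(C)C[C:9]1=[CH:7][CH2:5]O[CH2:3]1>>CC(C)C[c:9]1[cH:7][cH:5]o[cH:3]1.[H][H]`. The step drawn here, read from left to right, is a loss of dihydrogen from a five-membered ring (a 1,4-elimination across the ring). The reactant is a five-membered ring of one oxygen and four carbons, with one carbon-carbon double bond in it, between C7 and C9. That double bond lies across the ring from the oxygen: C7 is joined to C5, C9 is joined to C3, and the oxygen links C3 and C5. C9 bears the one substituent on the ring, an isobutyl group, attached through its methylene carbon, which leads on to a carbon bearing two methyl groups. C7 carries one hydrogen and nothing else beyond its ring bonds. C3 and C5 each carry a second hydrogen, which remains on that carbon in the product. The oxygen bears no group, and its bonds to C3 and C5 are drawn single on both sides of the arrow. Two bonds break in this step, H5-C5 and C3-H3, and one forms, H5-H3, which makes the new molecule of dihydrogen. Inside the ring, C5-C7 rises to a double bond, C9-C3 rises to a double bond, and C7-C9 drops to a single bond. The product is a furan in which C3, C5 and C7 each bear one hydrogen and C9 bears the isobutyl group. Every species on both sides of the arrow is drawn neutral. The geometries come from B3LYP-D3(BJ)/def2-SVP; the barriers, electronic energies in the gas phase, count from the reactant at its lowest located minimum. 50.9 kcal/mol at B3LYP-D3(BJ)/def2-SVP, 52.7 kcal/mol at B3LYP-D3(BJ)/def2-TZVP: this step's barrier moves by +1.8 kcal/mol between the two. Of its class 149 steps are computed alike: for them that move has a median of +0.9 kcal/mol, and eight of ten lie between +0.3 kcal/mol and +1.7 kcal/mol: this step lies over the upper end of that span. The barrier at B3LYP-D3(BJ)/def2-SVP with the class's median added came within 0.8 kcal/mol of the barrier at B3LYP-D3(BJ)/def2-TZVP in eight of ten or more of these steps: allow for as much on a next step of the class. This step's own sum, 51.8 kcal/mol, misses its barrier at B3LYP-D3(BJ)/def2-TZVP by 0.9 kcal/mol: more than the allowance.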